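The azomethine ylide `[CH2-:7]/[N+:4](C)=[CH:2]/[c:5]1ccc([N+](=O)[O-])cc1` has N4 at its centre, and N4 bears a methyl group. As drawn, N4 has a positive formal charge, C7 has a negative one, and N4 is double-bonded to C2. The two ends of this three-atom unit carry different groups: C7 is a methylene carbon with two hydrogens, while C2 bears one hydrogen and a para-nitrophenyl ring. The bromoalkyne `C[C:3]#[C:9]Br` is unsymmetrical too: C3 carries a methyl group, C9 carries a bromine atom, and the two carbons are joined by a triple bond.

Each end of the ylide must bond to one alkyne carbon, and this can happen in two ways. One way is `C/[N+:4]([CH2-:7])=[CH:2]\[c:5]1ccc([N+](=O)[O-])cc1.C[C:3]#[C:9]Br>>C[N:4]1[CH2:7][C:9](Br)=[C:3](C)[C@H:2]1[c:5]1ccc([N+](=O)[O-])cc1`: C2-C3 and C7-C9 form, and C9 with its bromine comes to stand beside the unsubstituted C7. This is the bromo-bearing carbon at unsubstituted carbon path. The other way is `C/[N+:4]([CH2-:7])=[CH:2]\c1ccc([N+](=O)[O-])cc1.C[C:3]#[C:9]Br>>C[N:4]1[CH2:7][C:3](C)=[C:9](Br)[C@H:2]1c1ccc([N+](=O)[O-])cc1`: C2-C9 and C7-C3 form, and C9 comes to stand beside the aryl-bearing C2. This is the bromo-bearing carbon at substituted carbon path. The products are `C[C:3]1=[C:9](Br)[CH2:7][N:4](C)[C@@H:2]1[c:5]1ccc([N+](=O)[O-])cc1` and `C[C:3]1=[C:9](Br)[C@@H:2](c2ccc([N+](=O)[O-])cc2)[N:4](C)[CH2:7]1`, each a ring of five atoms holding N4, C2, C3, C9 and C7, with C3 and C9 joined by a double bond.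

The forecaster reasoned that C7 would carry the larger share of the nucleophilic frontier density and that its bond would form ahead of the C2 bond. It reasoned that negative charge would build on whichever alkyne carbon C7 left unattacked. The forecaster argued that a carbon bearing bromine should accept that charge through the inductive pull of the halogen and the low-lying carbon-bromine antibonding orbital, whereas a methyl group should destabilize a carbanion-like centre. The forecaster expected that C7 would attack C3 and that the bromo-bearing carbon at substituted carbon path would have the lower barrier.

Energies are given in electronic energy at ωB97M-V/def2-TZVP//B3LYP-D3(BJ)/def2-SVP in the gas phase and a barrier is counted from the separated molecules, unless something else is named. As to the two barriers, the blind forecast that the bromo-bearing carbon at substituted carbon path would have the lower barrier does not hold: the barrier in electronic energy above the separated molecules at ωB97M-V/def2-TZVP//B3LYP-D3(BJ)/def2-SVP in the gas phase on the bromo-bearing carbon at substituted carbon path, 1.4 kcal/mol, and that on the bromo-bearing carbon at unsubstituted carbon path, 0.8 kcal/mol, are about the same.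

The two transition states come next. For the pairing of C9 with C7, C7-C9 at the transition state of the bromo-bearing carbon at unsubstituted carbon path, 2.38 Å, is shorter than C2-C3, 2.70 Å. For the pairing of C9 with C2, C7-C3 at the transition state of the bromo-bearing carbon at substituted carbon path, 2.47 Å, is shorter than C2-C9, 2.56 Å.

Set side by side, the barrier in electronic energy above the separated molecules at ωB97M-V/def2-TZVP//B3LYP-D3(BJ)/def2-SVP in the gas phase of the bromo-bearing carbon at unsubstituted carbon path and that of the bromo-bearing carbon at substituted carbon path lie 0.6 kcal/mol apart, which counts as about the same. The bromo-bearing carbon at unsubstituted carbon path and the bromo-bearing carbon at substituted carbon path lie too close to name a winner.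

The two saddle points can also be compared by bond order. The bond orders are of Wiberg's kind, in the IAO basis, at B3LYP-D3(BJ)/def2-SVP. Counted on that scale, the mean share of their change in bond order that the two forming bonds have made at the transition state of the bromo-bearing carbon at substituted carbon path, 18%, and that at the transition state of the bromo-bearing carbon at unsubstituted carbon path, 18%, are about the same. The transition state is early in both paths. The balance between the two forming bonds is a separate measure, and the synchronicity at the transition state of the bromo-bearing carbon at unsubstituted carbon path, 0.77, is smaller than that at the transition state of the bromo-bearing carbon at substituted carbon path, 0.91. At the transition state of the bromo-bearing carbon at substituted carbon path, C7-C3 and C2-C9 are about equally far along.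

The two products enter the comparison as well: the reaction energy in electronic energy between the separate, relaxed molecules of the two sides at ωB97M-V/def2-TZVP//B3LYP-D3(BJ)/def2-SVP in the gas phase on the bromo-bearing carbon at substituted carbon path, -93.3 kcal/mol, and that on the bromo-bearing carbon at unsubstituted carbon path, -93.7 kcal/mol, are about the same. The same two transition states also carry a second pair of barriers, and the barrier in electronic energy above the separated molecules at B3LYP-D3(BJ)/def2-SVP in the gas phase on the bromo-bearing carbon at unsubstituted carbon path, -1.8 kcal/mol, is lower than that on the bromo-bearing carbon at substituted carbon path, -0.6 kcal/mol.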